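A: Start from `C[CH2:3][O:4][CH2:8]C=O`. The ether oxygen O4 sits between two carbons that each carry a hydrogen we need. C3 bears a methyl group and H3. C8 bears the aldehyde group and H8.

B: And the products?

A: `C[CH:3]=[O+:4][CH:8]=C[O-]` and `[H][H]`. C3-H3 breaks, C8-H8 breaks, and H3-H8 forms as the bond of the hydrogen molecule. C3-O4 rises to a double bond, which leaves O4 with a formal positive charge. The bond from C8 to the aldehyde carbon also rises to a double bond, and the aldehyde C=O drops to a single bond. The former aldehyde oxygen is drawn with the negative charge.

B: Which atoms have to meet at the saddle point?

A: H3, C3, O4, C8 and H8. At the saddle point the reacting atoms form a ring of five atoms.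

B: Two bonds to hydrogen are given up and a product with separated formal charges is drawn. How high is the barrier, and how does the number move when the level changes?

A: A convention before any energy: unless something else is named, an energy here is an electronic energy at B3LYP-D3(BJ)/def2-SVP in the gas phase, and a barrier is counted from the minimum at the reactant end of the path. The saddle point and the minima on both sides were optimised there. The other levels are single points on those structures.

B: Then begin with the geometry's own level.

A: The calculation gives a barrier of 67.5 kcal/mol in electronic energy above the minimum at the reactant end of the path at B3LYP-D3(BJ)/def2-SVP in the gas phase. For the end of the path it gives a reaction energy in electronic energy between the minima at the two ends of the path at B3LYP-D3(BJ)/def2-SVP in the gas phase that comes to 61.9 kcal/mol.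

B: What does the dispersion term do here?

A: The calculation gives a barrier of 68.9 kcal/mol in electronic energy above the minimum at the reactant end of the path at B3LYP/def2-SVP//B3LYP-D3(BJ)/def2-SVP in the gas phase. Put as a shift, at B3LYP-D3(BJ)/def2-SVP, in electronic energy, the D3(BJ) dispersion term lowers the barrier, counted from the minimum at the reactant end of the path, by 1.4 kcal/mol.

B: Now the next level by name.

A: There the calculation gives a barrier of 77.4 kcal/mol in electronic energy above the minimum at the reactant end of the path at M06-2X/def2-TZVP//B3LYP-D3(BJ)/def2-SVP in the gas phase. Against the starting level, going from B3LYP-D3(BJ)/def2-SVP to M06-2X/def2-TZVP//B3LYP-D3(BJ)/def2-SVP, in electronic energy in the gas phase, raises the barrier, counted from the minimum at the reactant end of the path, by 10.0 kcal/mol. The same single points give a reaction energy in electronic energy between the minima at the two ends of the path at M06-2X/def2-TZVP//B3LYP-D3(BJ)/def2-SVP in the gas phase that comes to 70.1 kcal/mol.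

B: And the remaining one?

A: The calculation gives a barrier of 78.3 kcal/mol in electronic energy above the minimum at the reactant end of the path at ωB97M-V/def2-TZVP//B3LYP-D3(BJ)/def2-SVP in the gas phase, along with a reaction energy in electronic energy between the minima at the two ends of the path at ωB97M-V/def2-TZVP//B3LYP-D3(BJ)/def2-SVP in the gas phase that comes to 73.1 kcal/mol. As for the shift, going from B3LYP-D3(BJ)/def2-SVP to ωB97M-V/def2-TZVP//B3LYP-D3(BJ)/def2-SVP, in electronic energy in the gas phase, raises the barrier, counted from the minimum at the reactant end of the path, by 10.8 kcal/mol.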